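`C[CH:5](C)[C:6](N)([OH:3])[NH:9][CH:4]=[O:1]`

An isopropyl group, an amino group and a hydroxyl group sit on C6, and the fourth bond of C6 goes to N9, which bears a formyl group: `C[CH:5](C)[C:6](N)([OH:3])[NH:9][CH:4]=[O:1]>>C[CH:5](C)[CH:4]([OH:1])[NH:9][C:6](N)=[O:3]`. Sorted by what happens to the bonds, this step stands with steps that start from one molecule, from two public data sets, recomputed alike, in which likewise a carbon-carbon bond forms, a hydrogen-oxygen bond forms, a carbon-carbon bond breaks, a hydrogen-oxygen bond breaks, a carbon-oxygen single bond becomes a double bond and a carbon-oxygen double bond becomes a single bond. The sorting looks at the changing bonds and at which of them share an atom, at nothing beyond in the molecule; the members hold up to 10 non-hydrogen atoms.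

What are the reacting atoms in the reactant? C5 is the central carbon of the isopropyl group, with two methyl groups and one hydrogen on it. O3 is the oxygen of the hydroxyl group and carries H3. C4 is the formyl carbon, with one hydrogen, a double bond to O1 and a single bond to N9. N9 links C4 to C6 and bears one hydrogen of its own.

Which bonds change? C5-C6 breaks and C4-C5 forms, so the isopropyl group leaves C6 and arrives on C4, on the far side of N9. O3-H3 breaks and O1-H3 forms, so H3 passes from O3 to O1. C6-O3 rises to a double bond and C4-O1 drops to a single bond.

What is new in the product? C6 is now the carbonyl carbon of a urea, with O3, the amino group and N9 around it, and C4 bears a hydroxyl group and the isopropyl group beside its hydrogen and N9.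

What shape do the reacting atoms take on the way? At the saddle point six of the seven named atoms form a ring, and the other labelled atom lies outside it.

The geometries come from B3LYP-D3(BJ)/def2-SVP; the barriers, electronic energies in the gas phase, count from the minimum at the reactant end of the path.

76.6 kcal/mol at M06-2X/def2-TZVP, 76.4 kcal/mol at ωB97M-V/def2-TZVP: this step's barrier moves by -0.2 kcal/mol between the two. The class's own record, 178 steps computed alike: a median move of +0.4 kcal/mol, eight of ten from -0.5 kcal/mol to +2.2 kcal/mol: this step lies inside that span. A small median move, +0.4 kcal/mol: the allowance is what to mind; for a next step computed alike expect the barrier at ωB97M-V/def2-TZVP within 1.8 kcal/mol of its barrier at M06-2X/def2-TZVP plus the class's median: it held in eight of ten or more of these steps. With nothing added this step's barrier at M06-2X/def2-TZVP lies 0.2 kcal/mol from the one at ωB97M-V/def2-TZVP; the class's median brings it to 77.0 kcal/mol, which is 0.6 kcal/mol off: within the allowance; for this one step adding the median widens the miss. The 178 steps counted include this step.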